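`CCC/[C:8](C)=[S+:4]/[O-:5].[CH:7]#[CH:1]>>CCC[C@:8]1(C)[S:4][O:5][CH:1]=[CH:7]1`

`C/[C:8](C1OCCO1)=[S+:4]\[O-:5].[CH:7]#[CH:1]>>C[C@:8]1(C2OCCO2)[S:4][O:5][CH:1]=[CH:7]1`

The pair shown is made of two reactions of a single class: from left to right as drawn, a 1,3-dipolar cycloaddition of a sulfine (a thiocarbonyl oxide) to an alkyne each time.

One group is swapped: the propyl member has a propyl group on C8, and the 1,3-dioxolan-2-yl member has a 1,3-dioxolan-2-yl group on that same carbon. On the left-hand side of each reaction stand two molecules. One is the sulfine, in which C8 is doubly bonded to S4, S4 carries O5, and the drawing puts a positive charge on S4 and a negative charge on O5; C8 also bears a methyl group. The other is the alkyne, with C7 and C1 joined by a triple bond. On the right-hand side stands a single molecule, with a ring of five atoms running C8, S4, O5, C1, C7 and back to C8. Two bonds form in both members: C8-C7 and O5-C1. No drawn bond breaks outright. C8-S4 drops to a single bond, C7-C1 drops to a double bond, and the two formal charges are gone. The swapped group is attached directly to C8 on both sides: on the left to the carbon of C8-S4, on the right to the ring carbon that holds C8-S4 and C8-C7. The 1,3-dioxolan-2-yl group is bonded there through the carbon between its two oxygens, the propyl group through the end carbon of its chain.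

At neither level is a structure relaxed again: reactants and products stand as optimised at B3LYP-D3(BJ)/def2-SVP; only the level changes; the reaction energies stay electronic and in the gas phase; which member has the lower, that is the more negative, reaction energy is said only for differences above 1.0 kcal/mol; one definition serves both members: right-hand side less left-hand side, taken between the separate, relaxed molecules of the two sides.

At B3LYP-D3(BJ)/def2-SVP, -60.6 kcal/mol is computed as the reaction energy of the propyl member, -65.0 kcal/mol as that of the 1,3-dioxolan-2-yl member; the difference comes to 4.4 kcal/mol, and the lower value belongs to the 1,3-dioxolan-2-yl member.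

The propyl member's reaction energy at B3LYP-D3(BJ)/def2-TZVP amounts to -42.6 kcal/mol, the 1,3-dioxolan-2-yl member's to -46.7 kcal/mol: the 1,3-dioxolan-2-yl member is lower in reaction energy by 4.1 kcal/mol.

Subtracting the propyl member's reaction energy from the 1,3-dioxolan-2-yl member's gives the energy of a formal exchange: the 1,3-dioxolan-2-yl member's reaction forwards, the propyl member's backwards.

Between B3LYP-D3(BJ)/def2-SVP and B3LYP-D3(BJ)/def2-TZVP the shifts in reaction energy are +18.0 kcal/mol for the propyl member, +18.3 kcal/mol for the 1,3-dioxolan-2-yl member; with its sign, the difference is -4.4 kcal/mol before and -4.1 kcal/mol after the change, 0.3 kcal/mol apart.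

For 566 pairs from 461 reactions of the class, the median shift of a reaction energy is 18.9 kcal/mol in size, the median change of a difference 0.6 kcal/mol; eight in ten differences change by 1.3 kcal/mol or less; of 435 pairs with a lower member at B3LYP-D3(BJ)/def2-SVP, that member is still the lower at B3LYP-D3(BJ)/def2-TZVP in 389, the other one in none, and the call is too close in 46; that count includes this pair.

Given a further pair from this class, estimate the difference at B3LYP-D3(BJ)/def2-TZVP by the one at B3LYP-D3(BJ)/def2-SVP; eight times out of ten the two lie within 1.3 kcal/mol; the lower member stays the lower in 389 of 435 pairs that can be ranked; one reaction energy alone shifts by 18.9 kcal/mol in the median, at least double the 0.6 kcal/mol of a difference; whether either level is right in itself, these counts do not say.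

This pair: a change of 0.3 kcal/mol in the difference, within the 1.3 kcal/mol that covers eight pairs in ten; the ranking is the same both times: the 1,3-dioxolan-2-yl member lies lower at B3LYP-D3(BJ)/def2-SVP and at B3LYP-D3(BJ)/def2-TZVP.

How often such an estimate holds was counted on some computed cases of the class; for further cases it may hold less often.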